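In `CC(C)C[N:9]=[C:2]=O.C[CH3:7]>>CC(C)C[NH:9][C:2](=O)[CH2:7]C`, an isobutyl group sits on N9, an oxygen sits on C2, and a methyl group and H7 sit on C7.

Sorted by what happens to the bonds, this step stands with steps that start from two molecules, from a public data set, recomputed at one level, in which likewise a carbon-carbon bond forms, a hydrogen-nitrogen bond forms, a carbon-hydrogen bond breaks and a carbon-nitrogen double bond becomes a single bond. The sorting looks at the changing bonds and at which of them share an atom, at nothing beyond in the molecules; the members hold up to 10 non-hydrogen atoms.

What are the two molecules? One is the isocyanate `CC(C)C[N:9]=[C:2]=O`. Its C2 stands between N9 and the oxygen, with a double bond to each of them and no hydrogen on it. N9 carries the isobutyl group through a methylene end and has no hydrogen either. The other molecule is ethane, `C[CH3:7]`: two methyl groups joined by a single bond, with C7 as one of the two carbons and H7 as one of the three hydrogens on it.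

Which bonds change? C7-H7 breaks. C7-C2 forms, joining the ethane carbon to the central carbon of the isocyanate. N9-H7 forms, which places that hydrogen on the nitrogen. N9-C2 drops to a single bond.

Which atoms take part at the saddle point? There C7, C2, N9 and H7 form a ring of four atoms.

What is new in the product? `C[CH2:7][C:2](=O)[NH:9]CC(C)C` is an amide: C2 now bears an ethyl group through C7, and N9 now bears the former H7.

Measured from the separated molecules, the two barriers share one level, B3LYP-D3(BJ)/def2-SVP in the gas phase, which also gave geometries and harmonic frequencies; in this class two molecules meet at the saddle point. A barrier with zero-point energy is the electronic barrier plus the change in the energy that vibrations retain at absolute zero. In electronic energy the barrier is 69.0 kcal/mol, with zero-point energy 66.7 kcal/mol: this step's correction comes to -2.3 kcal/mol. Counted over 75 of the class's steps, the correction has a median of -1.8 kcal/mol; the middle four fifths reach from -2.5 kcal/mol to -0.5 kcal/mol; the step told here lies inside that range. For a further step of the class: its electronic barrier less 1.8 kcal/mol, margin 1.3 kcal/mol: enough in at least four of five counted steps. Applied here the rule yields 67.2 kcal/mol, the calculation 66.7 kcal/mol; that leaves 0.5 kcal/mol, which is inside the margin.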